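In `O=C1CC[N+:9](=[CH2:6])[N-:5]1.C1CC1[CH:1]=[CH2:8]>>O=C1CC[N:9]2[CH2:6][C@@H:1](C3CC3)[CH2:8][N:5]12`, a carbonyl group sits on N5 and a cyclopropyl group on C1.

As drawn, from left to right, this step is a 1,3-dipolar cycloaddition of an azomethine imine to an alkene.

What are the two molecules on the left? `[CH2:6]=[N+:9]1CCC(=O)[N-:5]1` is a five-membered ring of two nitrogens, two methylene carbons and one carbonyl carbon. In it, N9 carries the formal positive charge and a double bond to the methylene carbon C6, while N5 carries the formal negative charge. N5 and N9 are bonded to each other, and a chain of two methylene groups links N9 to the carbonyl carbon. `[CH2:8]=[CH:1]C1CC1` is an alkene: C1 bears one hydrogen and the cyclopropyl group, and it is double-bonded to C8, a methylene end.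

What stands on the right? `O=C1CC[N:9]2[CH2:6][C@@H:1](C3CC3)[CH2:8][N:5]12` is a single molecule with two five-membered rings that share a nitrogen-nitrogen bond. The new ring holds N9, C6, C1, C8 and N5, and the drawing gives C1 a defined configuration.

Which bonds differ between the two sides? C6-C1 forms, joining the methylene carbon of the azomethine imine to the carbon with the cyclopropyl group. N5-C8 forms, joining the nitrogen with the carbonyl group to the methylene end of the alkene. C6-N9 drops to a single bond, and C1-C8 drops to a single bond. The formal charges on N5 and N9 are gone.

Electronic energies in the gas phase are used throughout; both levels are run on one set of geometries, from B3LYP-D3(BJ)/def2-SVP; each reaction energy is taken between the separate, relaxed molecules of the two sides.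

This step's reaction energy reads -41.9 kcal/mol at B3LYP-D3(BJ)/def2-SVP and -33.5 kcal/mol at B3LYP-D3(BJ)/def2-TZVP: a shift of +8.4 kcal/mol.

In this class, with 238 steps counted, the same change of level shifts the reaction energy by +8.8 kcal/mol in the median, by +8.0 kcal/mol to +10.1 kcal/mol in eight of ten; this step, one of those counted, lies inside that span.

Given a further step of the class, the reaction energy at B3LYP-D3(BJ)/def2-TZVP is estimated as the one at B3LYP-D3(BJ)/def2-SVP plus 8.8 kcal/mol; the margin is 1.3 kcal/mol, as far as that span reaches from the median; what the margin covers is the shift's spread among the counted steps, not the error of either level.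

This step by the rule: -41.9 kcal/mol plus 8.8 kcal/mol comes to -33.1 kcal/mol; the value computed at B3LYP-D3(BJ)/def2-TZVP is -33.5 kcal/mol, a gap of 0.4 kcal/mol, inside the margin. B3LYP-D3(BJ)/def2-TZVP puts this step's reaction energy too high: on the same geometries ωB97M-V/def2-TZVP gives -44.5 kcal/mol.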